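Two groups stand on the end carbons of the conjugated diene in the reaction as drawn, `N#CC/[CH:2]=[CH:8]/[CH:1]=[CH:4]/CCCC[CH:5]=[CH2:6]>>N#CC[C@@H:2]1[CH2:6][C@H:5]2CCCC[C@@H:4]2[CH:1]=[CH:8]1`: a cyanomethyl group on C2 and a chain of four methylene groups on C4.

The step drawn here, read from left to right, is an intramolecular Diels-Alder reaction.

The reactant is one open chain of twelve carbons, with the cyano group at one terminus and the methylene end C6 at the other. Its four diene carbons run C2, C8, C1, C4, with double bonds between C2 and C8 and between C1 and C4. The inner pair, C8 and C1, each bear one hydrogen and nothing else. The outer pair, C2 and C4, each bear one hydrogen and one of the two groups named above. The cyano group stands one methylene carbon away from C2, so it is attached to none of the reacting atoms. The chain on C4 ends at C5, which is doubly bonded to C6. C5 bears one hydrogen and that same chain, and C6 bears two hydrogens. The alkene part therefore carries a substituent at C5 alone, and that substituent is the tether to the diene.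

Two bonds form and none breaks. C4-C5 forms between the diene end that bears the chain and the alkene carbon at the other end of that chain. C2-C6 forms between the diene end that bears the cyanomethyl group and the methylene end. C4-C1 drops to a single bond, C8-C2 drops to a single bond, and C5-C6 drops to a single bond. C1-C8 rises to a double bond.

The product has two six-membered rings fused along one shared bond. One ring holds the four methylene groups, and the other holds the one remaining double bond. The shared bond is C4-C5, and the ring with the double bond runs C2, C8, C1, C4, C5, C6. The cyanomethyl group stays on C2, which is now bonded to C6 and C8 within that ring. In the drawn product C2, C4 and C5 are stereocentres, each with one hydrogen.

How far a bond has come means the share that it has made of its change in Wiberg bond order between the path's two ends; energies are electronic, at B3LYP-D3(BJ)/def2-SVP, in the gas phase, counted from the minimum at the reactant end of the path. 16.3 kcal/mol up to the saddle point, -45.6 kcal/mol from end to end of the path. The saddle point has C4-C5 at 2.29 Å (bond order 0.32) and C2-C6 at 2.26 Å (bond order 0.35). 34%: so far, on the mean, the two forming bonds have come at the saddle point; over 166 steps of the class, computed alike, the median is 35%, and the middle eight tenths run from 33% to 38%: this step lies at the lower edge of that span, within a point of its end. Cut in two at their median reaction energy, -36.3 kcal/mol, these steps part so: the more downhill half has its saddle points at a median of 34%, the other half at 37%: in this class the bonds have come less far at the saddle points of the more downhill steps; this step is of the more downhill half. Over 87 classes computed alike the classes' saddle points lie at a median of 27% in the most downhill third of the classes, by their median reaction energies (-107.9 kcal/mol to -31.5 kcal/mol), of 39% in the middle third and of 51% in the third at the uphill end (-9.5 kcal/mol to +39.7 kcal/mol); this step's class, at -36.3 kcal/mol, stands in the first third; for related steps textbooks know this direction, the more downhill the earlier the saddle point, as the Hammond postulate. Within 3 points of the median of this step's class: there lie eight of ten or more of its steps, and so much a next step of the class has to allow for; less far the more downhill that next step is.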